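`COC(=O)c1ccc([C:8](=O)[O:5]/[CH:6]=[N:3]/C)cc1`

Let us look at what sits around the reacting atoms. C8 is a carbonyl carbon on a benzene ring, and that ring carries a methyl ester para to it. O5 links C8 to C6, and C6 carries one hydrogen. C6 is double bonded to N3, and N3 bears a methyl group. We draw the step as `COC(=O)c1ccc([C:8](=O)[O:5]/[CH:6]=[N:3]/C)cc1>>COC(=O)c1ccc([C:8](=O)[N:3](C)[CH:6]=[O:5])cc1`. The step drawn here, read from left to right, is a Mumm rearrangement. Comparing the two sides, we see that N3-C8 forms and O5-C8 breaks. C6-O5 rises to a double bond, and C6-N3 drops to a single bond.

How hard should this be? The forecaster pictured N3 attacking C8 in one intramolecular motion. The para ester should make C8 more electrophilic and lower the barrier somewhat. The forecaster reasoned, mistakenly, that imidate conjugation would make the lone pair on N3 less available; that lone pair lies in the plane of the imidate, outside the π system. The forecaster judged that the geometry of this motion would still impose a real barrier. What about the two ends? The forecaster reasoned that amide conjugation should be stronger than imidate conjugation. The forecaster thought the new formyl carbonyl would be a strong double bond. The step should therefore release energy clearly, though the forecaster expected some loss of aryl conjugation to temper that.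

Before any energy, we fix our terms. The level is ωB97M-V/def2-TZVP//B3LYP-D3(BJ)/def2-SVP in the gas phase and the energies are given in electronic energy, unless something else is named; a barrier is counted from the reactant at its lowest located minimum. Now we come to the height of the climb. The calculation finds a 24.3 kcal/mol barrier in electronic energy above the reactant at its lowest located minimum at ωB97M-V/def2-TZVP//B3LYP-D3(BJ)/def2-SVP in the gas phase. The blind forecast of 27.0 kcal/mol for the barrier in electronic energy above the reactant at its lowest located minimum at ωB97M-V/def2-TZVP//B3LYP-D3(BJ)/def2-SVP in the gas phase lies 2.7 kcal/mol over the calculated value.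

We also have a second starting point, the minimum at the reactant end of the path. From that minimum we count a 22.6 kcal/mol barrier in electronic energy above the minimum at the reactant end of the path at ωB97M-V/def2-TZVP//B3LYP-D3(BJ)/def2-SVP in the gas phase.

Next we keep the geometries and change the level. The barrier in electronic energy above the reactant at its lowest located minimum in the gas phase, always with the saddle point and the minima on both sides as optimised at B3LYP-D3(BJ)/def2-SVP, comes to 22.5 kcal/mol at B3LYP-D3(BJ)/def2-SVP, 22.3 kcal/mol at B3LYP-D3(BJ)/6-31G(d), 27.2 kcal/mol at M06-2X/def2-TZVP and 24.3 kcal/mol at ωB97M-V/def2-TZVP. We can set each new level against the one that made the geometries. Going from B3LYP-D3(BJ)/def2-SVP to B3LYP-D3(BJ)/6-31G(d)//B3LYP-D3(BJ)/def2-SVP, in electronic energy in the gas phase, moves the barrier, counted from the reactant at its lowest located minimum, by 0.2 kcal/mol, which counts as about the same. Staying with the same reference, going from B3LYP-D3(BJ)/def2-SVP to M06-2X/def2-TZVP//B3LYP-D3(BJ)/def2-SVP, in electronic energy in the gas phase, raises the barrier, counted from the reactant at its lowest located minimum, by 4.7 kcal/mol.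

One more change of surroundings remains. Going from the gas phase to a conductor-like polarizable continuum model of acetonitrile at B3LYP-D3(BJ)/def2-SVP, in electronic energy, moves the barrier, counted from the reactant at its lowest located minimum, by 0.8 kcal/mol, which counts as about the same. The second model of that solvent gives us another entry: going from the gas phase to the SMD (solvation model based on density) continuum model of acetonitrile at B3LYP-D3(BJ)/def2-SVP, in electronic energy, lowers the barrier, counted from the reactant at its lowest located minimum, by 1.3 kcal/mol. A further pair of entries comes next. Going from the gas phase to a conductor-like polarizable continuum model of toluene at B3LYP-D3(BJ)/def2-SVP, in electronic energy, moves the barrier, counted from the reactant at its lowest located minimum, by 0.4 kcal/mol, which counts as about the same. We close with its second model: going from the gas phase to the SMD (solvation model based on density) continuum model of toluene at B3LYP-D3(BJ)/def2-SVP, in electronic energy, lowers the barrier, counted from the reactant at its lowest located minimum, by 1.3 kcal/mol.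

Where does the step lead? The path ends with a -15.4 kcal/mol reaction energy in electronic energy between the minima at the two ends of the path at ωB97M-V/def2-TZVP//B3LYP-D3(BJ)/def2-SVP in the gas phase. We also have a -17.5 kcal/mol reaction energy in electronic energy between the minima at the two ends of the path at B3LYP-D3(BJ)/def2-SVP in the gas phase. Next stands a -17.8 kcal/mol reaction energy in electronic energy between the separate, relaxed molecules of the two sides at ωB97M-V/def2-TZVP//B3LYP-D3(BJ)/def2-SVP in the gas phase. The blind forecast of -15.0 kcal/mol for the reaction energy in electronic energy between the separate, relaxed molecules of the two sides at ωB97M-V/def2-TZVP//B3LYP-D3(BJ)/def2-SVP in the gas phase lies 2.8 kcal/mol over the calculated value.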